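Student: Which bonds change in this step, and what sits at the reacting atoms?

Tutor: Look at the groups on and next to the reacting atoms in `C[CH:8](C)[C:4](C)(C)[N+:3](C)(C)[O-:9]>>C[C:8](C)=[C:4](C)C.C[N:3](C)[OH:9]`. C8 carries two methyl groups and the hydrogen H8. Its neighbour C4 carries two methyl groups and N3. N3 in turn carries two methyl groups and O9, with a formal positive charge on N3 and a formal negative charge on O9, which makes the reactant `C[CH:8](C)[C:4](C)(C)[N+:3](C)(C)[O-:9]` an amine oxide. The step drawn here, read from left to right, is a Cope elimination. Reading across the drawing, H8 passes from C8 to O9: the H8-C8 bond breaks and the H8-O9 bond forms. The C4-N3 bond breaks, and the C8-C4 bond rises to a double bond. One product, `C[C:8](C)=[C:4](C)C`, is an alkene whose doubly bonded carbons, C8 and C4, each carry two methyl groups. The other, `C[N:3](C)[OH:9]`, is a hydroxylamine in which O9 bears the former H8, and N3 and O9 are both neutral as drawn.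

Barriers are heights above the reactant at its lowest located minimum; all barriers rest on electronic energies from B3LYP-D3(BJ)/def2-SVP; the structures are the gas-phase ones throughout, and a solvent model is laid on them in single-point calculations. This step's barrier stands at 17.4 kcal/mol in a conductor-like polarizable continuum model of acetonitrile and at 16.4 kcal/mol in the SMD (solvation model based on density) continuum model of acetonitrile: a change of -1.0 kcal/mol. Looking at all 64 counted steps of this class, this change of model moves the barrier by -1.2 kcal/mol in the median; -1.6 kcal/mol to -0.8 kcal/mol covers eight of ten steps; this step belongs to those counted and lies within that span. With a further step of the class in view, the class's rule gives that step's barrier in the SMD model of acetonitrile as the one in the conductor-like model of acetonitrile less 1.2 kcal/mol; the margin that goes with the estimate is 0.4 kcal/mol, the span's greatest distance from the median; the margin is as wide as the shift scatters in the class and says nothing of a model's accuracy. Worked through for this step, 17.4 kcal/mol less 1.2 kcal/mol equals 16.2 kcal/mol; the barrier computed in the SMD model of acetonitrile is 16.4 kcal/mol, a distance of 0.2 kcal/mol, inside the margin; the barrier in the conductor-like model of acetonitrile, left as it is, lies 1.0 kcal/mol from the value computed in the SMD model of acetonitrile. On the same geometries the more reliable ωB97M-V/def2-TZVP puts this step's gas-phase barrier 10.6 kcal/mol higher than B3LYP-D3(BJ)/def2-SVP does.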